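`C#C[C:7]#[C:5][C@H:2]1C[O:3]1`

Look at the ring of four atoms in which the bonds change at the saddle point: O3, C2, C5 and C7. You can trace it in the labelled reaction `C#C[C:7]#[C:5][C@H:2]1C[O:3]1>>C#C[C:7]1=[C:5]=[CH:2]C[O:3]1`. In the reactant `C#C[C:7]#[C:5][C@H:2]1C[O:3]1` the oxygen O3 belongs to a three-membered ring and is bonded to C2. C2 carries the alkyne carbon C5, and C5 is triply bonded to C7. What has to happen to reach `C#C[C:7]1=[C:5]=[CH:2]C[O:3]1`? The bond C2-O3 breaks, and the bond C7-O3 forms. The oxygen passes from one end of the three-carbon chain to the other. The drawn product then has five atoms in its ring, with two double bonds meeting at C5.

What do you want to know about such a step? How high is the barrier, and how much does the answer depend on the level at which you ask? Where does the product lie against the reactant at each level? Keep those questions open while we fix the conventions.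

Here is the convention for everything that comes next: the level is B3LYP-D3(BJ)/def2-SVP in the gas phase and the energies are given in electronic energy, unless something else is named; a barrier is counted from the minimum at the reactant end of the path. The saddle point and the two minima beside it were optimised at that level; every other level is a single point on those structures.

Now the barriers. Taking the geometry's own level and then the three others in turn, on the geometries optimised at B3LYP-D3(BJ)/def2-SVP, the saddle point's and those of the minima on both sides, the barrier in electronic energy above the minimum at the reactant end of the path in the gas phase comes to 67.3 kcal/mol at B3LYP-D3(BJ)/def2-SVP, 68.9 kcal/mol at B3LYP/def2-SVP, 77.8 kcal/mol at M06-2X/def2-TZVP and 69.6 kcal/mol at ωB97M-V/def2-TZVP.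

And the reaction energies? For the geometry's own level the calculation finds a reaction energy of 16.3 kcal/mol in electronic energy between the minima at the two ends of the path at B3LYP-D3(BJ)/def2-SVP in the gas phase. With the dispersion term left out you get a reaction energy of 17.7 kcal/mol in electronic energy between the minima at the two ends of the path at B3LYP/def2-SVP//B3LYP-D3(BJ)/def2-SVP in the gas phase. The next level in our order yields a reaction energy of 21.5 kcal/mol in electronic energy between the minima at the two ends of the path at M06-2X/def2-TZVP//B3LYP-D3(BJ)/def2-SVP in the gas phase. The remaining one comes out with a reaction energy of 14.9 kcal/mol in electronic energy between the minima at the two ends of the path at ωB97M-V/def2-TZVP//B3LYP-D3(BJ)/def2-SVP in the gas phase.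

Only now do we set each barrier against that of the geometry's own level, in the same order of levels. What does leaving out the dispersion term amount to? In the calculation, going from B3LYP-D3(BJ)/def2-SVP to B3LYP/def2-SVP//B3LYP-D3(BJ)/def2-SVP, in electronic energy in the gas phase, raises the barrier, counted from the minimum at the reactant end of the path, by 1.6 kcal/mol. What of the second level? Here going from B3LYP-D3(BJ)/def2-SVP to M06-2X/def2-TZVP//B3LYP-D3(BJ)/def2-SVP, in electronic energy in the gas phase, raises the barrier, counted from the minimum at the reactant end of the path, by 10.5 kcal/mol. And for the third, going from B3LYP-D3(BJ)/def2-SVP to ωB97M-V/def2-TZVP//B3LYP-D3(BJ)/def2-SVP, in electronic energy in the gas phase, raises the barrier, counted from the minimum at the reactant end of the path, by 2.2 kcal/mol.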